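`O=S(C)(c1cnc(n[c:8]1[O-:5])-c1cc(n(n1)Cc1c(F)cccc1)-c1ccon1)=O.c1(ccc(cc1)F)[CH2:3][Br:9]`

What does it cost O5 of the substrate to take C3 away from Br9? The reaction as drawn is `O=S(C)(c1cnc(n[c:8]1[O-:5])-c1cc(n(n1)Cc1c(F)cccc1)-c1ccon1)=O.c1(ccc(cc1)F)[CH2:3][Br:9]>>c1c([CH2:3][O:5][c:8]2c(cnc(-c3nn(c(c3)-c3ccon3)Cc3ccccc3F)n2)S(=O)(C)=O)ccc(c1)F.[Br-:9]`. As drawn, the step is a halide displacement at carbon by an aryloxide.

The drawing gives the atoms involved. O5 carries the negative charge of the substrate and is bonded to C8, a carbon of a six-membered ring that holds two nitrogens. One ring nitrogen sits next to C8, and the ring carbon on the other side bears the methylsulfonyl group. C3 is a methylene carbon with two hydrogens; it is bonded to Br9 and to a benzene ring with fluorine in the para position. One bond has to form, O5-C3, and one has to break, C3-Br9, and Br9 leaves as bromide. Both changes meet at C3.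

How long are these two bonds at the saddle point, and how far has each changed there? Two lengths give the scale: the computation gives C3-Br9 measuring 1.97 Å at the path's reactant end and O5-C3 at 1.48 Å at the end of the path. The optimised transition state has lengths of 2.05 Å for O5-C3 and 2.53 Å for C3-Br9 at the saddle point.

For the question of how far, GFN2-xTB gave both the charges and the Wiberg bond orders. The two reacting bonds come out as O5-C3 with a bond order of 0.29 in the transition structure and C3-Br9 with a bond order of 0.47. And the bond that ties O5 to the ring? The same structure carries C8-O5 with a bond order of 1.42.

Which partner gives electrons to the other? The substrate has given up charge at the transition state, and the fluorobenzyl bromide has taken up charge at the saddle point.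

Now the cost that the opening question asked about. The source of the energies and structures is OrbMol v2, which is a neural network potential. Throughout, the zero is the partners' complex, with gas-phase free energy (low modes treated after Grimme, at 298 K and 1 atm), unless said otherwise. For O5 to take C3 from Br9, the computation shows a 15.7 kcal/mol barrier. The path began from one initial conformer. The potential aims to copy ωB97M-V/def2-TZVPD.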